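Let us put the reactant on the board, `[H]/[N:2]=[C:9](\C)[C@@H:3](O)[C:7](C)=O`, and simply read it. C3 is the carbon in the middle of everything. It carries a hydroxyl group, a hydrogen, the acetyl carbon C7 and the imine carbon C9. C7 is a ketone carbon with its own methyl group and its oxygen. C9 carries a methyl group and is doubly bonded to N2, and N2 bears one hydrogen. Beside it we draw the product, `C[C:7](=O)[NH:2]/[C:9](C)=[CH:3]\O`. There the acetyl group sits on nitrogen, and C3 keeps its hydroxyl group and its hydrogen.

Which bonds have to change between the two drawings? C7-C3 breaks. N2-C7 forms. N2-C9 drops to a single bond, and C9-C3 rises to a double bond. The four reacting atoms N2, C9, C3 and C7 make a ring of four atoms at the transition state, so the acetyl carbon bridges nitrogen and carbon there.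

Before we look at any number, here is what a forecaster made of the same two drawings. The forecaster reasoned that the lone pair on nitrogen attacks the ketone carbon while the bond from that carbon to C3 lets go. It reasoned that a four-membered ring is an awkward shape for such a shift, so that the barrier should be raised by it. The forecaster argued that three things should bring the barrier back down: a nitrogen that it judged a good nucleophile, a hydroxyl group that should help C3 give up its acetyl group, and an amide that it thought more stable than the ketone. On geometry, the forecaster expected the new bond to nitrogen to be the one further along. It pictured the breaking bond as only partly stretched at that point.

Now the picture at the saddle point. For the two bonds that form and break, the calculation gives 2.01 Å for C7-C3 and 1.53 Å for N2-C7 at the transition state. On the breaking bond: the forecast of 2.05 Å for C7-C3 was 0.04 Å too long, which counts as a hit. On the forming bond: the forecast of 1.90 Å for N2-C7 was 0.37 Å too long.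

How far has each bond come? A word on terms: by bond order is meant the Wiberg bond order in the IAO basis, by charge the IAO charge, at B3LYP-D3(BJ)/def2-SVP on the data set's geometries. The calculation gives a C7-C3 bond order of 0.46 at the transition state and an N2-C7 bond order of 0.82. On the share of each: C7-C3 stands at 53% of its change in bond order, and N2-C7 stands at 65% of its change in bond order. On the comparison of the two: the blind forecast that N2-C7 would be further along than C7-C3 at the transition state has the numbers leaning in its favour: they put N2-C7 ahead, though not by enough on every measure for a firm call. The two bonds of the backbone show an N2-C9 bond order of 1.53 at the transition state and a C9-C3 bond order of 1.17. Where does that place the saddle point between the two sides? By the calculation, the saddle point is central.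

What does the bridging acetyl carbon look like in charge, set between its two partners? The calculation gives a charge of 0.37 e on C7 at the transition state, with a charge of -0.25 e on N2 and a charge of -0.07 e on C3.

Only now do we ask about the height. For the energies, the level is B3LYP-D3/TZVP in the gas phase and the energies are given in electronic energy, unless something else is named; a barrier is counted from the reactant as the data set optimised it on its own. The RGD1 data set gives the energies, at B3LYP-D3/TZVP; ours, on the set's geometries, are the bond orders and charges, at B3LYP-D3(BJ)/def2-SVP; the set assigned the saddle point to this reaction with a trained classifier, and it reports no path followed from it at a DFT level. The data set lists this step in the opposite direction: the side told here as the reactant is the one that it lists as the product, and the barrier told here is counted from the data set's own energies of the saddle point and of that side.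

For the climb, the calculation gives a 49.1 kcal/mol barrier in electronic energy at B3LYP-D3/TZVP in the gas phase (above the reactant as the data set optimised it on its own). On the barrier: the blind forecast of 34.0 kcal/mol for the barrier in electronic energy at B3LYP-D3/TZVP in the gas phase (above the reactant as the data set optimised it on its own) was 15.1 kcal/mol too low.

How do the two sides compare? The calculation gives a -5.5 kcal/mol reaction energy in electronic energy at B3LYP-D3/TZVP in the gas phase (between the molecules of the two sides, each as the data set optimised it on its own). For the way back, from the amide to the ketone, it gives a reverse barrier of 54.7 kcal/mol in electronic energy at B3LYP-D3/TZVP in the gas phase (above the product as the data set optimised it on its own).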